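`C[CH:6]([OH:4])[C:8](C)(N)N`

The bonds at stake are C8-H4, O4-H4 and C8-C6, with C6-O4 beside them, in the reaction `C[CH:6]([OH:4])[C:8](C)(N)N>>C[CH:8](N)N.C[CH:6]=[O:4]`. Its class: steps of two public data sets, computed anew, in which bonds between the same elements form, break and change their order in the same pattern. The reactant is a neutral alcohol built on a chain of four carbon atoms, and the two inner carbons of that chain, C6 and C8, are the reacting carbons. C6 carries a methyl group, one hydrogen and the hydroxyl group, whose oxygen is O4 and whose hydrogen is H4. C8 carries a methyl group and two amino groups, and it bears no hydrogen in the reactant. The amino groups stand on C8 on both sides of the arrow, and neither nitrogen appears among the reacting atoms. The two methyl groups and the hydrogen on C6 likewise stay outside the list of changing bonds. The step has one reactant and two products, so one molecule comes apart into two. C8-C6 breaks, and the chain is cut between its two inner carbons. O4-H4 breaks as well, and C8-H4 forms, so H4 ends on a carbon to which it was not bonded in the reactant. C6-O4 rises to a double bond. The new carbon-hydrogen bond gives a neutral diamine in which C8 bears the former H4, a methyl group and two amino groups. The new carbonyl group belongs to acetaldehyde, in which C6 keeps its methyl group and its hydrogen. At the saddle point the reacting atoms C8, C6, O4 and H4 form a ring of four atoms. Gas phase, electronic energies, barriers from the minimum at the reactant end of the path; the geometries come from B3LYP-D3(BJ)/def2-SVP. +0.3 kcal/mol: by so much this step's barrier moves from M06-2X/def2-TZVP, 91.0 kcal/mol, to ωB97M-V/def2-TZVP, 91.3 kcal/mol. In its class, 194 steps computed alike, the same change comes to -0.3 kcal/mol in the median and to between -1.2 kcal/mol and 0.0 kcal/mol in eight of ten: this step lies over the upper end of that span. The class's median move, -0.3 kcal/mol, is small: what counts on a next step of this class computed alike is the allowance: the barrier at M06-2X/def2-TZVP with the median added came within 0.9 kcal/mol of the barrier at ωB97M-V/def2-TZVP in eight of ten or more of these steps. On this step itself 91.0 kcal/mol with the median added gives 90.7 kcal/mol, 0.6 kcal/mol from the 91.3 kcal/mol at ωB97M-V/def2-TZVP: within that allowance; the allowance is the longer of the span's two sides, so a step beyond the span's nearer end can still lie within the allowance; with nothing added the two barriers lie 0.3 kcal/mol apart; this step is one of the 194 steps counted.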